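What sits at the reacting atoms can be read straight off the drawing: `C[CH2:4][OH:3].C1CC1[C:6](C1CC1)=[O:2]>>C[CH:4]=[O:3].C1CC1[CH:6](C1CC1)[OH:2]`.

The step drawn here, read from left to right, is an uncatalysed transfer of two hydrogens from an alcohol to a carbonyl group.

The alcohol is ethanol, `C[CH2:4][OH:3]`, and the carbonyl partner is dicyclopropyl ketone, `[O:2]=[C:6](C1CC1)C1CC1`. In ethanol, C4 carries a methyl group, the hydroxyl oxygen O3, H4 and one further hydrogen, and O3 carries H3. In the ketone, C6 carries no hydrogen: it bears two cyclopropyl groups and is double-bonded to O2. Each cyclopropyl group is a three-membered carbon ring, bound to C6 through a ring carbon that bears one hydrogen and has two methylene neighbours. H4 passes from C4 to C6: H4-C4 breaks and H4-C6 forms. H3 passes from O3 to O2: O3-H3 breaks and H3-O2 forms. C4-O3 rises to a double bond, and the product on that side is acetaldehyde, `CC=O`. C6-O2 drops to a single bond, and the product on that side is dicyclopropylmethanol, `OC(C1CC1)C1CC1`.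

The structures are the gas-phase ones throughout, and a solvent model is laid on them in single-point calculations; the zero of every barrier is the separated molecules; the level is B3LYP-D3(BJ)/def2-SVP throughout, and the kind of energy is electronic. The barrier of this step is 22.9 kcal/mol in the gas phase, 24.5 kcal/mol in a conductor-like polarizable continuum model of toluene: the change of medium shifts the barrier by +1.6 kcal/mol. With 249 steps of this class counted, the shift of the barrier has +1.4 kcal/mol as its median and +1.0 kcal/mol to +1.7 kcal/mol as the span of eight in ten; this step, itself counted, lies within that span. Should a further step of the class come up, its barrier in the gas phase plus 1.4 kcal/mol stands for the one in the conductor-like model of toluene, the margin being 0.4 kcal/mol (so far does the span reach from its median); the margin speaks of the shift alone and leaves open whether the continuum model is right. On the present step 22.9 kcal/mol plus 1.4 kcal/mol comes out at 24.3 kcal/mol; computed in the conductor-like model of toluene, the barrier is 24.5 kcal/mol, so that 0.2 kcal/mol lies between the two, inside the margin; the barrier in the gas phase, left as it is, lies 1.6 kcal/mol from the value computed in the conductor-like model of toluene. B3LYP-D3(BJ)/def2-SVP puts this step's gas-phase barrier too low: on the same geometries ωB97M-V/def2-TZVP gives 31.7 kcal/mol.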